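`C/[C:5](O)=[CH:2]\[CH:9]=[O:1].C[CH3:3]`

Six atoms make up the ring of reacting atoms at the saddle point: O1, C9, C2, C5, C3 and H3. Four of them come from `C/[C:5](O)=[CH:2]\[CH:9]=[O:1]`, where O1 is the aldehyde oxygen, C9 its carbon, C2 the neighbouring alkene carbon, and C5 the alkene carbon that bears a methyl and a hydroxyl group. The other two, C3 and H3, belong to ethane, `C[CH3:3]`.

Reading the structures through to `C[C:5](O)(/[CH:2]=[CH:9]\[OH:1])[CH2:3]C` tells what must happen in this step. C3-H3 breaks. C3-C5 forms, so that the ethyl group ends on the carbon that already carries methyl and hydroxyl. O1-H3 forms, which turns the aldehyde oxygen into a hydroxyl oxygen. Within the conjugated chain, C9-O1 drops to a single bond, C9-C2 rises to a double bond, and C5-C2 drops to a single bond. The whole change reads `C/[C:5](O)=[CH:2]\[CH:9]=[O:1].C[CH3:3]>>C[C:5](O)(/[CH:2]=[CH:9]\[OH:1])[CH2:3]C`.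

The saddle point and the minima on both sides of it were optimised at B3LYP-D3(BJ)/def2-SVP in the gas phase; each further level enters as a single point on those structures. Two questions are then open. By how much does the barrier of this step differ when another level evaluates these structures? And how high is the barrier at each level?

A convention is needed before any energy: unless something else is named, an energy here is an electronic energy at B3LYP-D3(BJ)/def2-SVP in the gas phase, and a barrier is counted from the separated molecules.

The shifts come before the barriers, starting with the level that keeps the basis set of the geometry. According to the single points, going from B3LYP-D3(BJ)/def2-SVP to B3LYP/def2-SVP//B3LYP-D3(BJ)/def2-SVP, in electronic energy in the gas phase, raises the barrier, counted from the separated molecules, by 7.3 kcal/mol. Next in the series, going from B3LYP-D3(BJ)/def2-SVP to M06-2X/def2-TZVP//B3LYP-D3(BJ)/def2-SVP, in electronic energy in the gas phase, raises the barrier, counted from the separated molecules, by 2.0 kcal/mol. For the remaining level, going from B3LYP-D3(BJ)/def2-SVP to ωB97M-V/def2-TZVP//B3LYP-D3(BJ)/def2-SVP, in electronic energy in the gas phase, raises the barrier, counted from the separated molecules, by 3.3 kcal/mol.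

As for the barriers themselves, keeping the structures of the saddle point and of the minima on both sides as B3LYP-D3(BJ)/def2-SVP gave them, the barrier in electronic energy above the separated molecules in the gas phase is 47.0 kcal/mol at B3LYP-D3(BJ)/def2-SVP, 54.3 kcal/mol at B3LYP/def2-SVP, 49.0 kcal/mol at M06-2X/def2-TZVP and 50.3 kcal/mol at ωB97M-V/def2-TZVP.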